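How high is the barrier for this step, and how much does that number depend on the level of theory?

Let us begin with the reaction as drawn: `C[C:7]1=[C:4](C#N)[C@H:11]2[CH2:8][CH2:2][C@@H:1]1[C:6](Cl)=[CH:3]2>>C[c:7]1[cH:1][c:6](Cl)[cH:3][cH:11][c:4]1C#N.[CH2:2]=[CH2:8]`. The methyl group sits on C7 and the cyano group on C4, and these two carbons share a double bond. The chlorine sits on C6, which has a double bond to C3. C1 is a bridgehead bonded to both C7 and C6, so it has the methyl-bearing and the chlorine-bearing carbons as neighbours. C11 is the other bridgehead, bonded to C4 and C3, so the cyano-bearing carbon stands next to it. A two-carbon bridge joins the bridgeheads, with C2 on C1 and C8 on C11.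

The two bonds that break are C1-C2 and C11-C8. C2-C8 rises to a double bond in the alkene that departs, and the remaining ring keeps the methyl, chlorine and cyano groups.

The step drawn here, read from left to right, is a retro-Diels-Alder loss of an alkene from a bicyclooctadiene to an arene.

So what must we ask? How high is the saddle point of this step? What does each level give for it? And how far does each number stand from the one at the level of the geometries?

The saddle point and the minima on both sides were optimised at B3LYP-D3(BJ)/def2-SVP, and every other level here is a single point on those geometries. The setting, unless another is named: electronic energy, B3LYP-D3(BJ)/def2-SVP, the gas phase, with a barrier measured from the reactant at its lowest located minimum. The calculation arrives at a 31.4 kcal/mol barrier in electronic energy above the reactant at its lowest located minimum at B3LYP-D3(BJ)/def2-SVP in the gas phase.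

Now for the single points. The first of them yields a 36.7 kcal/mol barrier in electronic energy above the reactant at its lowest located minimum at M06-2X/6-31G(d)//B3LYP-D3(BJ)/def2-SVP in the gas phase. Keeping that functional and taking another basis set brings a 34.4 kcal/mol barrier in electronic energy above the reactant at its lowest located minimum at M06-2X/def2-TZVP//B3LYP-D3(BJ)/def2-SVP in the gas phase. The next functional, on the basis set of the geometries, comes to a 37.8 kcal/mol barrier in electronic energy above the reactant at its lowest located minimum at PBE0-D3(BJ)/def2-SVP//B3LYP-D3(BJ)/def2-SVP in the gas phase. A further functional, again on that basis set, yields a 40.3 kcal/mol barrier in electronic energy above the reactant at its lowest located minimum at ωB97X-D/def2-SVP//B3LYP-D3(BJ)/def2-SVP in the gas phase. That same functional on a different basis set brings a 38.3 kcal/mol barrier in electronic energy above the reactant at its lowest located minimum at ωB97X-D/6-311+G(d,p)//B3LYP-D3(BJ)/def2-SVP in the gas phase.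

What about the two sides of the reaction themselves? The level of the geometries has a 3.1 kcal/mol reaction energy in electronic energy between the separate, relaxed molecules of the two sides at B3LYP-D3(BJ)/def2-SVP in the gas phase. The first functional of the single points brings an 8.3 kcal/mol reaction energy in electronic energy between the separate, relaxed molecules of the two sides at M06-2X/6-31G(d)//B3LYP-D3(BJ)/def2-SVP in the gas phase and a 2.8 kcal/mol reaction energy in electronic energy between the separate, relaxed molecules of the two sides at M06-2X/def2-TZVP//B3LYP-D3(BJ)/def2-SVP in the gas phase. The next one brings a 13.4 kcal/mol reaction energy in electronic energy between the separate, relaxed molecules of the two sides at PBE0-D3(BJ)/def2-SVP//B3LYP-D3(BJ)/def2-SVP in the gas phase. The final pair of single points brings a 10.1 kcal/mol reaction energy in electronic energy between the separate, relaxed molecules of the two sides at ωB97X-D/def2-SVP//B3LYP-D3(BJ)/def2-SVP in the gas phase and a 6.3 kcal/mol reaction energy in electronic energy between the separate, relaxed molecules of the two sides at ωB97X-D/6-311+G(d,p)//B3LYP-D3(BJ)/def2-SVP in the gas phase.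

Now set each barrier against the level of the geometries, in the same sequence. We start with the first single point: going from B3LYP-D3(BJ)/def2-SVP to M06-2X/6-31G(d)//B3LYP-D3(BJ)/def2-SVP, in electronic energy in the gas phase, raises the barrier, counted from the reactant at its lowest located minimum, by 5.3 kcal/mol. With its second basis set, going from B3LYP-D3(BJ)/def2-SVP to M06-2X/def2-TZVP//B3LYP-D3(BJ)/def2-SVP, in electronic energy in the gas phase, raises the barrier, counted from the reactant at its lowest located minimum, by 3.0 kcal/mol. For the next functional, going from B3LYP-D3(BJ)/def2-SVP to PBE0-D3(BJ)/def2-SVP//B3LYP-D3(BJ)/def2-SVP, in electronic energy in the gas phase, raises the barrier, counted from the reactant at its lowest located minimum, by 6.4 kcal/mol. The final pair remains, taken on the basis set of the geometries: going from B3LYP-D3(BJ)/def2-SVP to ωB97X-D/def2-SVP//B3LYP-D3(BJ)/def2-SVP, in electronic energy in the gas phase, raises the barrier, counted from the reactant at its lowest located minimum, by 8.9 kcal/mol. On the other basis set, going from B3LYP-D3(BJ)/def2-SVP to ωB97X-D/6-311+G(d,p)//B3LYP-D3(BJ)/def2-SVP, in electronic energy in the gas phase, raises the barrier, counted from the reactant at its lowest located minimum, by 6.9 kcal/mol.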